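What is the barrier of this step under each of two kinds of calculation on one set of geometries, does the step go with its class, and what allowance applies to a next step of that class?

In `CCO[C:3](=[CH2:5])[CH2:7][Se@:8](C)=[O:4]>>CCO[C:3]([CH2:5][O:4][Se:8]C)=[CH2:7]`, the selenium atom Se8 carries a methyl group and the oxygen O4, and its third bond runs to the methylene carbon C7. C7 is bonded to C3, and C3 bears an ethoxy group and a double bond to the terminal methylene carbon C5. The ethoxy group on that double bond makes the reactant `[CH2:5]=[C:3]([CH2:7][Se@:8](C)=[O:4])OCC` an enol ether as well as a selenoxide, and Se8 is drawn with a defined configuration. The product is `[CH2:7]=[C:3]([CH2:5][O:4][Se:8]C)OCC`, where Se8 is drawn with none.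

As drawn, from left to right, this step is a [2,3]-sigmatropic rearrangement of an allylic sulfoxide or selenoxide (the Mislow-Evans type).

The three carbons C5, C3 and C7 form the allylic unit, with selenium on C7 and the double bond at the other end. O4 bonds to C5, and C5-O4 is the new bond. C7-Se8 breaks, which takes selenium off the carbon chain. C5-C3 drops to a single bond, C3-C7 rises to a double bond, and Se8-O4 drops to a single bond. At the saddle point the reacting atoms C3, C5, O4, Se8 and C7 form a ring of five atoms. The ethoxy group and the methyl group on selenium are spectators to these changes. New in the product is a carbon-oxygen-selenium chain: C5 bears O4, O4 bears Se8, and C7 is the methylene end of the enol ether double bond.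

Geometries from B3LYP-D3(BJ)/def2-SVP; on them electronic energies in the gas phase, barriers from the reactant at its lowest located minimum.

This step's barrier is 14.7 kcal/mol at B3LYP/def2-SVP and 13.6 kcal/mol at B3LYP-D3(BJ)/def2-SVP: it moves by -1.1 kcal/mol.

Among the 99 steps of its class computed alike the median move is -0.8 kcal/mol; between -1.5 kcal/mol and +0.1 kcal/mol lie eight of ten: this step lies inside that span.

For a next step of this class computed alike: add the class's median to the barrier at B3LYP/def2-SVP and allow for 0.9 kcal/mol: in eight of ten or more of these steps the sum lay that near the barrier at B3LYP-D3(BJ)/def2-SVP.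

For this step the sum is 13.9 kcal/mol and the barrier at B3LYP-D3(BJ)/def2-SVP 13.6 kcal/mol: 0.3 kcal/mol apart, within the allowance; taken as it is, the barrier at B3LYP/def2-SVP misses that at B3LYP-D3(BJ)/def2-SVP by 1.1 kcal/mol; this step is one of the 99 steps counted. This step's barrier is better taken from ωB97M-V/def2-TZVP, which on the same geometries gives 23.3 kcal/mol.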